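For the step `O=c1o[cH:1][cH:6][c:8](-c2ccccc2)[cH:9]1.[CH:3]#[CH:2]>>O=C1O[C@@H:1]2[CH:6]=[C:8](c3ccccc3)[C@H:9]1[CH:3]=[CH:2]2`, which bonds change, how high is the barrier and where does the transition state lie?

In `O=c1o[cH:1][cH:6][c:8](-c2ccccc2)[cH:9]1` the ring oxygen sits on C1, the phenyl group sits on C8, and C9 stands next to the carbonyl carbon of the ester group. C6 lies between C1 and C8 and carries one hydrogen. In `[CH:3]#[CH:2]`, C2 and C3 are joined by a triple bond and each carries one hydrogen. Two bonds form, C9-C3 and C1-C2. In `O=C1O[C@H:1]2[CH:2]=[CH:3][C@@H:9]1[C:8](c1ccccc1)=[CH:6]2`, C8-C6 and C3-C2 are both drawn as double bonds.

As drawn, from left to right, this step is a Diels-Alder reaction of a 2-pyrone with an alkyne.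

The forecaster reasoned that no intermediate was possible here, so the path should run in one stage. The forecaster argued that acetylene should be a poor partner, and that the pyrone should pay for giving up its delocalization. The phenyl group on C8 was thought to change little. The forecaster judged that these costs would set the barrier. The forecaster reasoned that the ring oxygen would give C1 the largest occupied-orbital coefficient, so C1-C2 should change before C9-C3 (the premise is mistaken: a π donor on C1 gives the larger coefficient to the far end of the diene, C9). It reasoned that the neighbouring carbonyl group and the phenyl-bearing C8 would hold C9-C3 back. The forecaster concluded that such a poor, essentially neutral partner would place the transition state at a central position on the path.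

For the numbers that come now, energies are given in electronic energy at B3LYP-D3(BJ)/def2-SVP in the gas phase, unless something else is named, and a barrier is counted from the complex of the two partners. By bond order is meant the Wiberg bond order in the IAO basis, by charge the IAO charge.

Where does the transition state lie? The transition state lies at 41% of the stretch of the path in which the bonds change. The bonds to watch are C9-C3 and C1-C2: 41% into the stretch of the path in which the bonds change, the electronic energy at B3LYP-D3(BJ)/def2-SVP in the gas phase stands at 23.5 kcal/mol above the complex of the two partners; C9-C3 is 2.23 Å long (bond order 0.33), C1-C2 is 2.22 Å long (0.33).

How high is the climb? The calculation gives a 26.9 kcal/mol barrier in electronic energy above the complex of the two partners at ωB97M-V/def2-TZVP//B3LYP-D3(BJ)/def2-SVP in the gas phase. The computed path itself has a 23.5 kcal/mol barrier in electronic energy above the complex of the two partners at B3LYP-D3(BJ)/def2-SVP in the gas phase. The blind forecast of 30.0 kcal/mol for the barrier in electronic energy above the complex of the two partners at B3LYP-D3(BJ)/def2-SVP in the gas phase lies 6.5 kcal/mol over the calculated value.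

How far have C1-C2 and C9-C3 come at that saddle point? At the transition state, C1-C2 and C9-C3 are about equally far along. The blind forecast that the transition state would be central does not hold: the two forming bonds have made 34% of their change in bond order at the transition state, on average: by that measure (under 40% early, over 60% late) it is early; where it lies on the way, in per cent of the stretch, is another measure.

Do the two forming bonds change together or one after the other? The blind forecast that C1-C2 would change before C9-C3 along the path does not hold: along the path C1-C2 and C9-C3 change together. C1-C2 is half changed at 51% of the stretch of the path in which the bonds change, and C9-C3 is half changed at 52% of that stretch. On the form of the path, the blind forecast that the path would run in one stage holds: along the path the bonds change in one stage.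

Back at C9-C3 and C1-C2, 98% into the stretch of the path in which the bonds change, the electronic energy at B3LYP-D3(BJ)/def2-SVP in the gas phase stands at 24.7 kcal/mol below the complex of the two partners; C9-C3 is 1.65 Å long (bond order 0.92), C1-C2 is 1.63 Å long (0.94).

The point at 98% of that stretch is not the path's end: its energy stands 9.6 kcal/mol above the minimum at the product end of the path. The step has a reaction energy in electronic energy between the minima at the two ends of the path at B3LYP-D3(BJ)/def2-SVP in the gas phase that comes to -34.3 kcal/mol.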